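`CC(C)(C)[N+:6]([B-:4](Cl)(Cl)[CH2:9][CH:1]=[CH2:3])=[CH2:8]`

One group differs between the two structures, the group on N6. In the tert-butyl member it is tert-butyl, `[CH2:3]=[CH:1][CH2:9][B-:4](Cl)(Cl)[N+:6](=[CH2:8])C(C)(C)C`, and in the methoxymethyl member it is methoxymethyl, `[CH2:3]=[CH:1][CH2:9][B-:4](Cl)(Cl)[N+:6](=[CH2:8])COC`. Everything else is shared: N6 holds a methylene end, C8, by a double bond and is bonded to B4, while B4 carries two chlorine atoms and a three-carbon chain, C9, C1 and C3, that ends in a double bond.

What happens to these atoms? For the tert-butyl member the step is drawn as `CC(C)(C)[N+:6]([B-:4](Cl)(Cl)[CH2:9][CH:1]=[CH2:3])=[CH2:8]>>CC(C)(C)[N:6]([B:4](Cl)Cl)[CH2:8][CH2:3][CH:1]=[CH2:9]`, and for the methoxymethyl member as `COC[N+:6]([B-:4](Cl)(Cl)[CH2:9][CH:1]=[CH2:3])=[CH2:8]>>COC[N:6]([B:4](Cl)Cl)[CH2:8][CH2:3][CH:1]=[CH2:9]`. C3-C8 forms and C9-B4 breaks in the same step. C1-C9 rises to a double bond, while C3-C1 and N6-C8 each drop to a single bond.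

Where does the changed group stand relative to all this? N6 belongs to neither the bond that forms nor the bond that breaks. It is bonded to C8, the atom that takes on the new bond, and to B4, the atom that gives one up. The varied group stands on that atom, next to both ends.

Three questions are open. Does the swap move the barrier? How do the two bonds stand at each saddle point? Where does each step end?

Take the barrier. Unless something else is named, barriers are counted from the reactant at its lowest located minimum and given in electronic energy, in the gas phase, at ωB97M-V/def2-TZVP//B3LYP-D3(BJ)/def2-SVP. In the calculation, going from the tert-butyl member to the methoxymethyl member lowers the barrier in electronic energy above the reactant at its lowest located minimum at ωB97M-V/def2-TZVP//B3LYP-D3(BJ)/def2-SVP in the gas phase by 2.6 kcal/mol, from 10.5 kcal/mol to 7.9 kcal/mol.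

Now the transition states. At that of each member the reacting atoms form a ring of six atoms, in the chair shape. By bond order is meant the Wiberg bond order in the IAO basis, by charge the IAO charge, at B3LYP-D3(BJ)/def2-SVP. The group stands beside C8, and the bond to ask about next is C3-C8, set against C9-B4. Which of the two has come further in each member? C3-C8 is further along than C9-B4 at the transition state of the tert-butyl member, and at the transition state of the methoxymethyl member, C3-C8 is further along than C9-B4.

Where on the path do the saddle points lie? The optimised structures place them as follows in one plain finding: the transition state is early in both members. Then the measures of bonds and atoms, member beside member: the two members are about the same in the mean share of their change in bond order that the two forming and breaking bonds have made, the charge on C3, the charge on C9, the charge on B4, the charge on C8 and the synchronicity, all at the transition state.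

Where does the step end? In each product B4 and N6 carry no formal charge, C8 is joined to C3, and the chain ends in a double bond between C1 and C9, `C=CCCN(B(Cl)Cl)C(C)(C)C` and `C=CCCN(COC)B(Cl)Cl`. As computed, the reaction energy in electronic energy between the reactant and the product, each at its lowest located minimum at ωB97M-V/def2-TZVP//B3LYP-D3(BJ)/def2-SVP in the gas phase for the tert-butyl member, -17.4 kcal/mol, is higher than that for the methoxymethyl member, -22.8 kcal/mol.

And the barriers at the level of the geometries themselves? The calculation has it that the barrier in electronic energy above the reactant at its lowest located minimum at B3LYP-D3(BJ)/def2-SVP in the gas phase for the methoxymethyl member, 5.2 kcal/mol, is lower than that for the tert-butyl member, 7.9 kcal/mol.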